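The nitrile sulfide `[CH:8]#[N+:9][S-:2]` meets two cyclopentenes, `[CH:5]1=[C:3](c2ccccn2)CCC1` and `CC(C)[C:3]1=[CH:5]CCC1`. In each ring the alkene carbons are C3 and C5. C5 carries one hydrogen, and C3 carries the group that varies: a 2-pyridyl ring in one member, an isopropyl group in the other. Two bonds form: C8-C5 and S2-C3. C5-C3 drops to a single bond, and C8-N9 drops from a triple to a double bond. The varied group therefore sits directly on an atom that gains a bond, the carbon that receives sulfur.

What should this one change do to the barrier? The forecaster reasoned that the sulfur end of the dipole would be soft and electron-rich. It thought that reactivity would depend on how low the empty orbital of the alkene lay and on how well charge at C3 could spread. The 2-pyridyl ring was expected to conjugate with the double bond, lower that orbital and carry charge away from C3. The isopropyl group was expected to offer none of this and to stand in the way of the incoming sulfur. The forecaster argued that lost conjugation at a tetrahedral C3 would offset part of the gain for the 2-pyridyl member. The forecaster concluded that the 2-pyridyl member would have the lower barrier and committed itself to a figure for the gap that would separate the two.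

What follows is electronic energy at ωB97M-V/def2-TZVP on geometries from B3LYP-D3(BJ)/def2-SVP in the gas phase wherever nothing else is named, with each barrier counted from the separated molecules. On the order of the two barriers, the blind forecast that the 2-pyridyl member would have the lower barrier holds: the barrier in electronic energy above the separated molecules at ωB97M-V/def2-TZVP//B3LYP-D3(BJ)/def2-SVP in the gas phase for the 2-pyridyl member, 7.1 kcal/mol, is lower than that for the isopropyl member, 9.5 kcal/mol. The blind forecast of 2.5 kcal/mol for the gap by which the 2-pyridyl member would lie below the other, both barriers taken in electronic energy above the separated molecules at ωB97M-V/def2-TZVP//B3LYP-D3(BJ)/def2-SVP in the gas phase, came out 0.1 kcal/mol too large, which counts as a hit. The barrier in electronic energy above the separated molecules at ωB97M-V/def2-TZVP//B3LYP-D3(BJ)/def2-SVP in the gas phase of the 2-pyridyl member lies 2.4 kcal/mol below that of the isopropyl member.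

What do the forming bonds look like at the transition state? By bond order is meant the Wiberg bond order in the IAO basis, at B3LYP-D3(BJ)/def2-SVP. The varied group sits on C3. The bond to ask about next is S2-C3, then C8-C5. The two members are about the same in the C8-C5 distance, the S2-C3 distance and the mean share of their change in bond order that the two forming bonds have made, all at the transition state. The transition state is early in both members.

How evenly do the two forming bonds move in each member? The synchronicity at the transition state of the isopropyl member, 0.80, is larger than that at the transition state of the 2-pyridyl member, 0.73.

Where does the step end? The reaction energy in electronic energy between the separate, relaxed molecules of the two sides at ωB97M-V/def2-TZVP//B3LYP-D3(BJ)/def2-SVP in the gas phase for the 2-pyridyl member, -52.3 kcal/mol, is higher than that for the isopropyl member, -53.9 kcal/mol.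

And at the level of the geometries themselves? The barrier in electronic energy above the separated molecules at B3LYP-D3(BJ)/def2-SVP in the gas phase for the 2-pyridyl member, 1.3 kcal/mol, is lower than that for the isopropyl member, 3.8 kcal/mol.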